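In the reaction `FC(F)(F)[C:5]1=[N:8][C@@H:4](c2ccc(Br)cc2)[CH2:7]1>>FC(F)(F)[C:5](/[N:8]=[CH:4]\c1ccc(Br)cc1)=[CH2:7]`, a trifluoromethyl group sits on C5, and C4 bears one hydrogen and a para-bromophenyl group, while C7 is a methylene carbon with two hydrogens. N8 carries no substituent and no hydrogen, and neither end of the reaction has a formal charge on any atom. The reactant is a ring of four atoms, three carbons and one nitrogen, in which C5 is double-bonded to N8, N8 is singly bonded to C4, and C7 joins C4 to C5 through two single bonds. C4 is the one stereocentre of the molecule as drawn. The product is an isomer of the reactant, an open chain of the same atoms. One bond breaks, C7-C4, and the ring opens there. The other changes are changes of bond order along the remaining chain of C7, C5, N8 and C4. C7-C5 rises to a double bond, and C7 becomes a terminal methylene end. C5-N8 drops to a single bond. N8-C4 rises to a double bond, and C4, no longer a stereocentre, has its aryl group drawn cis to C5 across this new double bond.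

40 reactions that we have computed ourselves make up a card (the numbers of one class's reactions, counted together) of this reaction's class: each is, as drawn, a four-electron ring opening of a 1-azetine; they all start from a 1-azetine with a trifluoromethyl group at position 2 and a group at position 4; of each the card counts the path that forms the new carbon-nitrogen double bond in the (Z) form. Electronic energies throughout, at ωB97M-V/def2-TZVP//B3LYP-D3(BJ)/def2-SVP in the gas phase; barriers are measured from the minimum at the reactant end of the path. Eight of ten barriers of the card lie between 36.0 kcal/mol and 41.2 kcal/mol; the median is 39.2 kcal/mol. Estimating each member by the median of all the others gives a mean absolute error of 1.6 kcal/mol, and 72% of the members come out within two kcal/mol. The estimate for this reaction is 39.2 kcal/mol: the median of the members beside it. Computed, this reaction's barrier comes to 39.2 kcal/mol. Held against the range that eight in ten of the card's barriers fill, this barrier lies inside it. The estimate meets the calculated barrier to the tenth; the card's mean error is 1.6 kcal/mol. At the saddle point, C7-C4: between 2.13 Å and 2.16 Å in eight of ten of the card's reactions, 2.15 Å by the card's estimate, 2.16 Å in the calculation.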